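The question: which bonds change in `COC(=O)CC[CH2:4][C:1](=O)[N:7]=[N+:3]=[N-:8]>>COC(=O)CC[CH2:4][N:7]=[C:1]=O.[N:3]#[N:8]`, how high is the barrier of this step, and what does its saddle point look like?

Seeing these structures, the forecaster thought of one single event, in which C4 would migrate from C1 to N7 as N7-N3 stretched and the N3-N8 fragment left.

The drawn structures name the bonds at stake. C4 is a methylene carbon joined to the carbonyl carbon C1, and N7 is the azide nitrogen joined to C1. C4-N7 forms, C4-C1 breaks, N7-N3 breaks, C1-N7 rises to a double bond and N3-N8 rises to a triple bond. N3 and N8 leave as dinitrogen. Two further methylene groups link C4 to the ester group. As drawn, from left to right, this step is a Curtius rearrangement.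

The forecaster judged that the ester group would be a near-spectator with at most a small inductive pull on the migration. The forecaster reasoned that C4 would take on partial positive character during the shift and could not delocalize it. The forecaster inferred its figure for the barrier from these two judgements.

The forecaster argued that the very stable dinitrogen product would be the driving force of the step. N7-N3 should therefore be stretched substantially beyond a short double bond and should stay incompletely broken at the saddle point. C4-C1 should lengthen from a normal single bond, with C4 expected to bridge C1 and N7. The forecaster concluded that breaking and forming would both be partly advanced at that point, and that the transition state would sit in the middle of the path.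

Now the energies. The level is ωB97M-V/def2-TZVP//B3LYP-D3(BJ)/def2-SVP in the gas phase and the energies are given in electronic energy, unless something else is named; a barrier is counted from the reactant at its lowest located minimum. The energy balance of the step comes to a reaction energy of -51.0 kcal/mol in electronic energy between the separate, relaxed molecules of the two sides at ωB97M-V/def2-TZVP//B3LYP-D3(BJ)/def2-SVP in the gas phase. The climb to the saddle point is the next question. On the geometries optimised at B3LYP-D3(BJ)/def2-SVP, the saddle point's and those of the minima on both sides, the barrier in electronic energy above the reactant at its lowest located minimum in the gas phase comes to 36.0 kcal/mol at B3LYP-D3(BJ)/def2-SVP, 31.4 kcal/mol at B3LYP-D3(BJ)/6-31G(d), 41.6 kcal/mol at PBE0-D3(BJ)/def2-SVP, 33.5 kcal/mol at ωB97X-D/def2-TZVP and 28.0 kcal/mol at ωB97M-V/def2-TZVP. The blind forecast of 28.0 kcal/mol for the barrier in electronic energy above the reactant at its lowest located minimum at ωB97M-V/def2-TZVP//B3LYP-D3(BJ)/def2-SVP in the gas phase came out exactly right, which counts as a hit.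

Next comes the geometry, beginning with the carbon-carbon bond that has to break. In the optimised structures this bond runs from a C4-C1 distance of 1.50 Å at the reactant end of the path to a C4-C1 distance of 1.59 Å at the transition state. The forecast of 1.90 Å for C4-C1 came out 0.31 Å too long.

The calculation has an N7-N3 distance of 1.24 Å at the reactant end of the path and an N7-N3 distance of 1.81 Å at the transition state for the bond that releases dinitrogen. The forecast of 1.60 Å for N7-N3 came out 0.21 Å too short.

Computed for the forming bond are a C4-N7 distance of 2.18 Å and a C4-N7 distance of 1.44 Å at the product end of the path.

The remaining question needs two more measures. By bond order is meant the Wiberg bond order in the IAO basis, by charge the IAO charge, at B3LYP-D3(BJ)/def2-SVP. The two breaking bonds appear as C4-C1 with a bond order of 0.79 at the transition state and N7-N3 with a bond order of 0.46. Beside them stand C4-N7 with a bond order of 0.16, C1-N7 with a bond order of 1.46 and N3-N8 with a bond order of 2.88. On the leaving nitrogen N3 the calculation places 0.36 e on N3 at the reactant end of the path and 0.14 e on N3 at the transition state. Its neighbour N7 carries -0.32 e on N7 at the reactant end of the path and -0.25 e on N7 at the transition state. Bond by bond, C4-N7 has made 16% of its change in bond order and C4-C1 has made 20% of its change in bond order. N7-N3 has made 68% of its change in bond order. The three forming and breaking bonds have made 35% of their change in bond order on average. The blind forecast that the transition state would be central does not hold: the transition state is early.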